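Start with what sits where on the two partners. In `[N-:6]=[N+:7]=[N:1]c1ccc(Cl)cc1` the nitrogen N1 carries the ring with the chlorine on it, and N6 is the bare far end of the three-nitrogen chain, with N7 in the middle. In `[CH2:4]=[CH:9]C(=O)OC` the ester group sits on C9, while C4 is a plain methylene end. The step as drawn is `Clc1ccc([N:1]=[N+:7]=[N-:6])cc1.COC(=O)[CH:9]=[CH2:4]>>COC(=O)[C@@H:9]1[N:1](c2ccc(Cl)cc2)[N:7]=[N:6][CH2:4]1`.

As drawn, from left to right, this step is a 1,3-dipolar cycloaddition of an azide to an alkene.

The new bonds are N1-C9 and N6-C4. C9-C4 drops to a single bond, and N1-N7 drops to a single bond. A ring of five atoms closes, made of N1, N7, N6, C4 and C9, and the aryl ring on N1 ends up next to the ester group on C9.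

From these structures the forecaster reasoned that the ester group would pull electrons from the alkene and leave C4 as the electron-poor carbon. It mistook N6 for the most nucleophilic end, which in an azide is the substituted nitrogen, here N1, and so reasoned that pairing N6 with C4 and N1 with C9 would be the matched arrangement. The forecaster judged that this supposed match should ease the barrier. It also reasoned that turning two pi bonds into two sigma bonds should make the step clearly downhill.

Now for real figures: unless the sentence names something else, read every energy as electronic energy at ωB97M-V/def2-TZVP on geometries from B3LYP-D3(BJ)/def2-SVP in the gas phase and every barrier as measured from the separated molecules. The calculation finds a barrier of 15.5 kcal/mol at ωB97M-V/def2-TZVP//B3LYP-D3(BJ)/def2-SVP in the gas phase, in electronic energy, above the separated molecules. The blind forecast of 21.5 kcal/mol for the barrier in electronic energy above the separated molecules at ωB97M-V/def2-TZVP//B3LYP-D3(BJ)/def2-SVP in the gas phase turned out 6.0 kcal/mol too high.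

That figure is the bare electronic one, and a chemist planning a reaction will want to know what the other kinds of energy say. Zero-point energy is the next correction, and with it the saddle point sits at a barrier of 16.6 kcal/mol at ωB97M-V/def2-TZVP//B3LYP-D3(BJ)/def2-SVP in the gas phase, in electronic energy with zero-point energy, above the separated molecules.

The enthalpy of activation is the heat taken up in going from the starting molecules to the transition state at constant pressure. For this step that comes to a barrier of 16.0 kcal/mol at ωB97M-V/def2-TZVP//B3LYP-D3(BJ)/def2-SVP in the gas phase, in enthalpy, above the separated molecules.

Free energy is the next kind on the list, and the figure there is a barrier of 30.0 kcal/mol at ωB97M-V/def2-TZVP//B3LYP-D3(BJ)/def2-SVP in the gas phase, in free energy (harmonic, 1 atm), above the separated molecules. A different treatment of the low modes yields a barrier of 30.9 kcal/mol at ωB97M-V/def2-TZVP//B3LYP-D3(BJ)/def2-SVP in the gas phase, in free energy (low modes after Grimme, 1 atm), above the separated molecules. The standard state is the last setting to change, and it yields a barrier of 28.1 kcal/mol at ωB97M-V/def2-TZVP//B3LYP-D3(BJ)/def2-SVP in the gas phase, in free energy (harmonic, 1 M), above the separated molecules and, with the low modes treated as in the previous figure, a barrier of 29.0 kcal/mol at ωB97M-V/def2-TZVP//B3LYP-D3(BJ)/def2-SVP in the gas phase, in free energy (low modes after Grimme, 1 M), above the separated molecules.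

All of these start from the two molecules standing apart. The path itself begins at a complex of the two partners, and that minimum is a starting point of its own. Counted from there, the calculation has a barrier of 22.7 kcal/mol at ωB97M-V/def2-TZVP//B3LYP-D3(BJ)/def2-SVP in the gas phase, in electronic energy, above the complex of the two partners. The free-energy count from that same complex stands at a barrier of 24.7 kcal/mol at ωB97M-V/def2-TZVP//B3LYP-D3(BJ)/def2-SVP in the gas phase, in free energy (low modes after Grimme, 1 M), above the complex of the two partners.

Last comes where the step leads. The path ends on a reaction energy of -20.9 kcal/mol at ωB97M-V/def2-TZVP//B3LYP-D3(BJ)/def2-SVP in the gas phase, in electronic energy, between the minima at the two ends of the path. The geometry method shows a reaction energy of -16.8 kcal/mol at B3LYP-D3(BJ)/def2-SVP in the gas phase, in electronic energy, between the minima at the two ends of the path. The full count has a reaction energy of -28.8 kcal/mol at ωB97M-V/def2-TZVP//B3LYP-D3(BJ)/def2-SVP in the gas phase, in electronic energy, between the separate, relaxed molecules of the two sides. The blind forecast of -27.0 kcal/mol for the reaction energy in electronic energy between the separate, relaxed molecules of the two sides at ωB97M-V/def2-TZVP//B3LYP-D3(BJ)/def2-SVP in the gas phase turned out 1.8 kcal/mol too high, which counts as a hit.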